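`CC[C:5]#[N+:9][N-:7]C.c1coc([C:3]#[N:1])n1>>CC[c:5]1[n:9][n:7](C)[c:3](-c2ncco2)[n:1]1`

`CC[C:5]#[N+:9][N-:7]C.COC[C:3]#[N:1]>>CC[c:5]1[n:9][n:7](C)[c:3](COC)[n:1]1`

One class holds both reactions shown: taken from left to right as drawn, either one is a 1,3-dipolar cycloaddition of a nitrile imine to a cyano group.

Note to self: the nitrile imine on the left-hand side is identical in both, `CC[C:5]#[N+:9][N-:7]C`, with an ethyl group on C5, C5 triple-bonded to N9, and a methyl group on N7. Its partner on the left-hand side carries a cyano group, C3 triple-bonded to N1: `c1coc([C:3]#[N:1])n1` in the oxazol-2-yl member, `COC[C:3]#[N:1]` in the methoxymethyl member. Each right-hand side is one molecule, `CC[c:5]1[n:9][n:7](C)[c:3](-c2ncco2)[n:1]1` for the oxazol-2-yl member and `CC[c:5]1[n:9][n:7](C)[c:3](COC)[n:1]1` for the methoxymethyl member. That molecule holds a five-membered ring of three nitrogens and two carbons. Two new bonds appear in both members: C5-N1 forms and N7-C3 forms. No link between two atoms is gone, but C5-N9 and N1-C3, triple on the left-hand side, are ring bonds on the right-hand side, no longer triple. The one group changed is the substituent on C3: in the oxazol-2-yl member a ring bonded through its carbon between oxygen and nitrogen, in the methoxymethyl member a chain bonded through its methylene carbon. It sits directly on C3 on both sides, an atom whose bonds change: on the cyano carbon on the left-hand side, on the ring carbon between N1 and N7 on the right-hand side.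

One definition serves both members: right-hand side less left-hand side, taken between the separate, relaxed molecules of the two sides; the four numbers rest on the structures optimised at B3LYP-D3(BJ)/def2-SVP; only the level changes; the reaction energies stay electronic and in the gas phase; a difference of 1.0 kcal/mol or less is too close to call; above that, the lower reaction energy is the more negative or less positive one.

At B3LYP-D3(BJ)/def2-SVP the oxazol-2-yl member shows a reaction energy of -92.5 kcal/mol, the methoxymethyl member one of -88.3 kcal/mol; the difference comes to 4.2 kcal/mol, and the lower value belongs to the oxazol-2-yl member.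

The oxazol-2-yl member's reaction energy at ωB97M-V/def2-TZVP amounts to -94.6 kcal/mol, the methoxymethyl member's to -90.0 kcal/mol; the oxazol-2-yl member's reaction energy is the lower of the two, by 4.6 kcal/mol.

Subtracting the oxazol-2-yl member's reaction energy from the methoxymethyl member's gives the energy of a formal exchange: the methoxymethyl member's reaction forwards, the oxazol-2-yl member's backwards.

From B3LYP-D3(BJ)/def2-SVP to ωB97M-V/def2-TZVP, -2.1 kcal/mol is the shift of the oxazol-2-yl member's reaction energy and -1.7 kcal/mol that of the methoxymethyl member's; the difference between the two changes by 0.4 kcal/mol, from +4.2 kcal/mol to +4.6 kcal/mol.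

The count for this class covers 30 pairs built from 34 reactions: a reaction energy shifts by 2.0 kcal/mol in the median, a difference by 0.6 kcal/mol (sizes only); eight in ten differences change by 1.1 kcal/mol at most; 20 pairs can be ranked at B3LYP-D3(BJ)/def2-SVP, and at ωB97M-V/def2-TZVP the ranking is unchanged in 20, reversed in none and lost, as too close, in none; this pair is one of the pairs counted for the class.

If a further pair from the class is to be judged, the difference at ωB97M-V/def2-TZVP can be put equal to the one at B3LYP-D3(BJ)/def2-SVP, a rule that is off by 1.1 kcal/mol or less eight times out of ten; of the 20 ranked pairs the ranking survives in 20; for a single reaction energy the median shift is 2.0 kcal/mol: at least twice a difference's 0.6 kcal/mol; what is measured is the change of level, not the error of either level.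

For this pair the rule is off by 0.4 kcal/mol, a miss within the 1.1 kcal/mol that covers eight pairs in ten; at B3LYP-D3(BJ)/def2-SVP as at ωB97M-V/def2-TZVP, the lower reaction energy belongs to the oxazol-2-yl member.

How often such an estimate holds was counted on some computed cases of the class; for further cases it may hold less often.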